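Which bonds change in this step, between which labelled atoms, and what becomes of the groups that sit on them? The step as drawn is `C[Si](C)(C)O[C:9]1=[C:6](C#N)[C@@H:4]2O[C@H:2]1[CH:7]=[CH:8]2>>C[Si](C)(C)O[c:9]1[c:6](C#N)[cH:4]o[cH:2]1.[CH:8]#[CH:7]`, with a trimethylsilyloxy group on C9 and a cyano group on C6. The step drawn here, read from left to right, is a retro-Diels-Alder loss of an alkyne from a 7-oxanorbornadiene to a furan.

The reactant `C[Si](C)(C)O[C:9]1=[C:6](C#N)[C@H:4]2[CH:8]=[CH:7][C@@H:2]1O2` is a bicycle: a six-membered carbon ring, running C2, C9, C6, C4, C8, C7, is bridged across C2 and C4 by one oxygen atom. C2 and C4 are the bridgehead carbons, and each bears one hydrogen and the bridging oxygen. C4 is also bonded to C6 and C8, and C2 to C9 and C7. The six-membered ring holds two carbon-carbon double bonds. One is C6-C9, whose two carbons bear no hydrogen and carry the cyano and trimethylsilyloxy groups. The other is C7-C8, with one hydrogen on each carbon and no other group.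

Two bonds break: C4-C8 and C2-C7. These are the two single bonds that tie the C7-C8 unit to the bridgeheads. C4-C6 rises to a double bond, and C9-C2 rises to a double bond. C6-C9 drops to a single bond. C7-C8 rises to a triple bond. The bridging oxygen stays bonded to C2 and C4, and the cyano group and the trimethylsilyloxy group stay on their carbons as drawn.

New in `C[Si](C)(C)O[c:9]1[cH:2]o[cH:4][c:6]1C#N` is the aromaticity of the five-membered ring of the oxygen, C2, C9, C6 and C4, in which C2 and C4 each keep their one hydrogen. The second product, `[CH:8]#[CH:7]`, is acetylene, with one hydrogen on each of C7 and C8.

B3LYP-D3(BJ)/def2-SVP for energies, geometries and harmonic frequencies alike, an ideal gas at 298.15 K and 1 atm; in this class one molecule passes through the saddle point, and barriers count from the reactant at its lowest located minimum. A Gibbs free energy of activation adds to the electronic barrier the changes in zero-point energy, thermal enthalpy and, times minus the temperature, entropy. 41.7 kcal/mol in electronic energy, 37.7 kcal/mol in free energy: a correction of -4.0 kcal/mol. One molecule keeps its translation and nearly all its rotation: the entropy term alone comes to -1.1 kcal/mol. Four in five of 196 counted reactions of the class show a correction from -4.4 kcal/mol to -3.0 kcal/mol, median -3.8 kcal/mol; here it lies inside that range. What to try on a further reaction of the class: take off 3.8 kcal/mol, allow a margin of 0.8 kcal/mol; at least four cases in five stayed inside that. For this reaction the median correction gives 37.9 kcal/mol, the computed barrier 37.7 kcal/mol: a gap of 0.2 kcal/mol, inside the margin.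

How often such an estimate holds was counted on some computed cases of the class; for further cases it may hold less often.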